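Exam question: what barrier and what transition state belong to the step `O=c1o[cH:5][cH:4][cH:7][cH:8]1.c1cc([CH:3]=[CH2:6])cs1>>O=C1O[C@@H:5]2[CH:4]=[CH:7][C@H:8]1[C@@H:3](c1ccsc1)[CH2:6]2`?

On seeing the structures, the forecaster pictured the six-membered oxygen ring as a four-carbon diene and the vinyl group on the thiophene as the dienophile. As drawn, from left to right, this step is a Diels-Alder reaction of a 2-pyrone with an alkene. Partner A is `O=c1[cH:8][cH:7][cH:4][cH:5]o1`, which bears C4, C5, C7 and C8, and partner B is `[CH2:6]=[CH:3]c1ccsc1`, which bears C3 and C6.

The drawing fixes the atoms. C5 stands next to the ring oxygen and C8 next to the carbonyl carbon, with C4 and C7 between them. C3 carries the thiophene ring, and C6 is the methylene end of the vinyl group. Read from left to right, C8-C3 forms and C5-C6 forms, which closes the bicyclic lactone, and the ester group then bridges C5 and C8. C7-C4 rises to a double bond, C8-C7 and C4-C5 each drop to a single bond, and C3-C6 drops to a single bond.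

The forecaster reasoned that the thiophene ring could delocalise developing charge or radical character at C3. It expected a long, weak contact at that carbon, and it expected the bond at C6 to advance further. The forecaster reasoned that the ring oxygen would make C5 the more electron-poor and more reactive end of the diene. C5 should then pair with C6 and give the shorter bond, and C8-C3 should trail well behind.

For the barrier, the forecaster argued that the ring would have to give up some delocalisation. It judged the vinyl thiophene a weakly activated dienophile, and it expected a poor electronic match. The aryl group should help by stabilising an uneven transition state. The forecaster expected both forming bonds to stay well beyond their final lengths while the diene carbons began to pyramidalise. The forecaster concluded that the transition state would be central.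

Now the calculation. The path runs in one stage, through a saddle point with a single imaginary frequency of 551i cm-1. How long are the two contacts there? The optimised structure has C8-C3 at 2.45 Å at the transition state. The forecast of 2.45 Å for C8-C3 came out exactly right, which counts as a hit. The other contact stands as C5-C6 at 2.00 Å. The forecast of 2.15 Å for C5-C6 came out 0.15 Å too long, which counts as a hit. For comparison, the finished bicycle has C8-C3 at 1.58 Å at the product end of the path and C5-C6 at 1.54 Å.

By bond order is meant the Wiberg bond order in the IAO basis, by charge the IAO charge, at B3LYP-D3(BJ)/def2-SVP. How far have the bonds come at the saddle point? The structure there carries a C8-C3 bond order of 0.27 at the transition state and a C5-C6 bond order of 0.50. On the scale from reactant to product, C8-C3 stands at 29% of its change in bond order, and C5-C6 stands at 51% of its change in bond order. The two forming bonds have made 40% of their change in bond order on average. The blind forecast that the transition state would be central does not hold: the transition state is early.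

The remaining questions on the geometry concern the two new bonds against each other and the bonds around them. At the transition state, C8-C3 is less advanced than C5-C6. As for the motion across the saddle point, C5-C6 makes up 80% of the stretching of the two forming bonds in the imaginary mode, and along the path C5-C6 changes before C8-C3. Inside the ring the same structure has a C7-C4 bond order of 1.48 at the transition state, a C8-C7 bond order of 1.40 and a C4-C5 bond order of 1.29. The vinyl bond of the other partner stands at a C3-C6 bond order of 1.41.

What remains is the energy. Throughout, energies are given in electronic energy at M06-2X/def2-TZVP//B3LYP-D3(BJ)/def2-SVP in the gas phase and a barrier is counted from the complex of the two partners, unless something else is named. The frontier orbitals come next. Partner A has the HOMO of partner A at -6.7 eV at B3LYP-D3(BJ)/def2-SVP and the LUMO of partner A at -1.9 eV at B3LYP-D3(BJ)/def2-SVP. Partner B has the HOMO of partner B at -6.1 eV at B3LYP-D3(BJ)/def2-SVP and the LUMO of partner B at -0.9 eV at B3LYP-D3(BJ)/def2-SVP. Between the two, the gap from the HOMO of partner B to the LUMO of partner A at B3LYP-D3(BJ)/def2-SVP, 4.2 eV, is smaller than the gap from the HOMO of partner A to the LUMO of partner B at B3LYP-D3(BJ)/def2-SVP, 5.9 eV.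

The step as a whole carries a -19.0 kcal/mol reaction energy at M06-2X/def2-TZVP//B3LYP-D3(BJ)/def2-SVP in the gas phase, in electronic energy, between the minima at the two ends of the path. Reshaping the partners for the saddle point has its price: the electronic distortion energy of partner A at B3LYP-D3(BJ)/def2-SVP in the gas phase, 23.0 kcal/mol, is larger than that of partner B, 10.9 kcal/mol. Against that stands an electronic interaction energy of -19.2 kcal/mol between the two distorted partners at the transition state at B3LYP-D3(BJ)/def2-SVP in the gas phase. The 23.0 kcal/mol of electronic energy to distort partner A, the 10.9 kcal/mol of electronic energy to distort partner B and the electronic interaction energy of -19.2 kcal/mol between them add up to the barrier of 14.7 kcal/mol in electronic energy above the separated molecules at B3LYP-D3(BJ)/def2-SVP in the gas phase.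

The climb that the question asks for comes to a barrier of 24.6 kcal/mol at M06-2X/def2-TZVP//B3LYP-D3(BJ)/def2-SVP in the gas phase, in electronic energy, above the complex of the two partners. The blind forecast of 22.0 kcal/mol for the barrier in electronic energy above the complex of the two partners at M06-2X/def2-TZVP//B3LYP-D3(BJ)/def2-SVP in the gas phase came out 2.6 kcal/mol too low.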